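`O/N=[C:2](/[CH3:5])[CH2:3][OH:1]`

What has to be made and broken among H5-H1, C5-H5, C2-C3 and O1-H1 in `O/N=[C:2](/[CH3:5])[CH2:3][OH:1]>>ON=[C:2]=[CH2:5].[O:1]=[CH2:3].[H][H]`?

Sorted by what happens to the bonds, this step stands with steps that start from one molecule, from two public data sets, recomputed at one level, in which likewise a hydrogen-hydrogen bond forms, a carbon-carbon bond breaks, a carbon-hydrogen bond breaks, a hydrogen-oxygen bond breaks, a carbon-carbon single bond becomes a double bond and a carbon-oxygen single bond becomes a double bond. Of a structure only the changing bonds, and which of them have an atom in common, decide on membership; 8 non-hydrogen atoms is the largest member's size.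

What is the starting molecule? It is the oxime of hydroxyacetone, `[CH3:5]/[C:2]([CH2:3][OH:1])=N/O`. C2 is the oxime carbon, and it bears two carbon arms: the methyl group of C5 and the hydroxymethyl group of C3, with O1 on C3.

Which hydrogens take part? H5 is one of the three hydrogens on C5, and H1 is the hydroxyl hydrogen on O1. C5-H5 breaks and O1-H1 breaks. H5-H1 forms, and these two atoms make up dihydrogen.

What becomes of the hydroxymethyl arm? C2-C3 breaks, which parts this arm from the oxime carbon. C3-O1 rises to a double bond, and the arm becomes formaldehyde.

What is new in the remaining fragment? C5-C2 rises to a double bond. C2 now bears two double bonds, one to C5 and one to nitrogen, and C5 is a methylene end: the fragment is a ketenimine with a hydroxyl group on nitrogen.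

How do the reacting atoms stand at the saddle point? C2, C3, O1, H1, H5 and C5 form a ring of six atoms there.

One level throughout, B3LYP-D3(BJ)/def2-SVP, gas phase, geometries and harmonic frequencies included; in this class one molecule passes through the saddle point; each barrier is taken from the minimum at the reactant end of the path. At absolute zero the vibrations still hold energy, the zero-point energy; its change up to the saddle point corrects the electronic barrier. In electronic energy the barrier is 99.4 kcal/mol, with zero-point energy 91.1 kcal/mol: this step's correction comes to -8.3 kcal/mol. The class is counted over 41 steps: their median correction is -7.3 kcal/mol, and four in five of them fall between -8.4 kcal/mol and -6.2 kcal/mol; the step told here lies inside that range. To estimate a further step of this class, take 7.3 kcal/mol off its electronic barrier and expect to be within 1.1 kcal/mol, as for at least four in five counted steps. Tried on this step: 99.4 kcal/mol with 7.3 kcal/mol taken off comes to 92.1 kcal/mol; the calculation gives 91.1 kcal/mol: 1.0 kcal/mol off, inside the margin. With the geometries unchanged, a better level, ωB97M-V/def2-TZVP, gives this step an electronic barrier of 110.0 kcal/mol.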